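`CCO[C:2](=[CH2:5])[CH2:1][O:7][C:6]#[N:9]`

The ring to look at is the one the reacting atoms form at the saddle point: six atoms, C1, C2, C5, N9, C6 and O7, in the step `CCO[C:2](=[CH2:5])[CH2:1][O:7][C:6]#[N:9]>>CCO[C:2]([CH2:5][N:9]=[C:6]=[O:7])=[CH2:1]`. Read the left side the way you read any scheme. C2 carries the ethoxy group and a double bond to the methylene end C5. Its other neighbour, C1, is bonded to O7, and O7 holds the cyano group, with C6 triple-bonded to N9. On the right side the ethoxy group is still on C2, but the nitrogen now sits on C5, and the chain from N9 through C6 to O7 has two double bonds. Walking round the ring, N9-C5 forms and O7-C1 breaks. C1-C2 rises to a double bond, and C2-C5 drops to a single bond. C6-O7 rises to a double bond, and N9-C6 goes from triple to double. As drawn, from left to right, this step is a [3,3]-sigmatropic rearrangement of an allylic cyanate or thiocyanate to an isocyanate or isothiocyanate.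

For anyone planning this step, two things are open. How high is the barrier, and how much does that number depend on the level used? The saddle point and the minima on both sides were optimised at B3LYP-D3(BJ)/def2-SVP, and every other level here is a single point on those same structures. The level here is B3LYP-D3(BJ)/def2-SVP in the gas phase and the kind of energy electronic energy, save where another is named; a barrier is measured from the reactant at its lowest located minimum.

Take the shifts before the barriers, one level at a time. What does a new basis set do on its own? In electronic energy in the gas phase, the change from B3LYP-D3(BJ)/def2-SVP to B3LYP-D3(BJ)/def2-TZVP//B3LYP-D3(BJ)/def2-SVP lowers the barrier, counted from the reactant at its lowest located minimum, by 2.8 kcal/mol. And a new functional on the original basis set? In electronic energy in the gas phase, the change from B3LYP-D3(BJ)/def2-SVP to PBE0-D3(BJ)/def2-SVP//B3LYP-D3(BJ)/def2-SVP raises the barrier, counted from the reactant at its lowest located minimum, by 3.7 kcal/mol. Two further levels use the basis set from the first question, each with a functional of its own. For the first of that pair, in electronic energy in the gas phase, the change from B3LYP-D3(BJ)/def2-SVP to ωB97X-D/def2-TZVP//B3LYP-D3(BJ)/def2-SVP raises the barrier, counted from the reactant at its lowest located minimum, by 4.2 kcal/mol. For the second, in electronic energy in the gas phase, the change from B3LYP-D3(BJ)/def2-SVP to ωB97M-V/def2-TZVP//B3LYP-D3(BJ)/def2-SVP raises the barrier, counted from the reactant at its lowest located minimum, by 4.8 kcal/mol. One level remains, with a basis set of its own. In electronic energy in the gas phase, the change from B3LYP-D3(BJ)/def2-SVP to M06-2X/6-31G(d)//B3LYP-D3(BJ)/def2-SVP raises the barrier, counted from the reactant at its lowest located minimum, by 8.5 kcal/mol.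

Now the barriers themselves, level by level in that same order. The starting point is the geometry's own level, where the step has a barrier above the reactant at its lowest located minimum, in electronic energy at B3LYP-D3(BJ)/def2-SVP in the gas phase that comes to 19.2 kcal/mol. With the new basis set the step shows a barrier above the reactant at its lowest located minimum, in electronic energy at B3LYP-D3(BJ)/def2-TZVP//B3LYP-D3(BJ)/def2-SVP in the gas phase that comes to 16.4 kcal/mol. The new functional on the original basis set gives the step a barrier above the reactant at its lowest located minimum, in electronic energy at PBE0-D3(BJ)/def2-SVP//B3LYP-D3(BJ)/def2-SVP in the gas phase that comes to 22.9 kcal/mol. The first of the pair assigns it a barrier above the reactant at its lowest located minimum, in electronic energy at ωB97X-D/def2-TZVP//B3LYP-D3(BJ)/def2-SVP in the gas phase that comes to 23.4 kcal/mol. The second of the pair has a barrier above the reactant at its lowest located minimum, in electronic energy at ωB97M-V/def2-TZVP//B3LYP-D3(BJ)/def2-SVP in the gas phase that comes to 24.0 kcal/mol. The remaining level ends the line with a barrier above the reactant at its lowest located minimum, in electronic energy at M06-2X/6-31G(d)//B3LYP-D3(BJ)/def2-SVP in the gas phase that comes to 27.7 kcal/mol.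

Now the other end of the step. How do the reactant and the product stand against each other, in the same order of levels? The geometry's own level has a reaction energy of -32.5 kcal/mol between the reactant and the product, each at its lowest located minimum, in electronic energy at B3LYP-D3(BJ)/def2-SVP in the gas phase. The new basis set brings a reaction energy of -30.8 kcal/mol between the reactant and the product, each at its lowest located minimum, in electronic energy at B3LYP-D3(BJ)/def2-TZVP//B3LYP-D3(BJ)/def2-SVP in the gas phase. For the new functional on the original basis set the step carries a reaction energy of -34.6 kcal/mol between the reactant and the product, each at its lowest located minimum, in electronic energy at PBE0-D3(BJ)/def2-SVP//B3LYP-D3(BJ)/def2-SVP in the gas phase. The pair with the shared basis set comes next, with a reaction energy of -31.4 kcal/mol between the reactant and the product, each at its lowest located minimum, in electronic energy at ωB97X-D/def2-TZVP//B3LYP-D3(BJ)/def2-SVP in the gas phase for its first member. The second of the pair carries a reaction energy of -29.1 kcal/mol between the reactant and the product, each at its lowest located minimum, in electronic energy at ωB97M-V/def2-TZVP//B3LYP-D3(BJ)/def2-SVP in the gas phase. The remaining level closes with a reaction energy of -27.1 kcal/mol between the reactant and the product, each at its lowest located minimum, in electronic energy at M06-2X/6-31G(d)//B3LYP-D3(BJ)/def2-SVP in the gas phase.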